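Which bonds does the step `Cl[C:2]([CH:5]=[CH2:8])=[CH2:3].CC[C:9](C)=[S:6]>>CC[C@:9]1(C)[CH2:3][C:2](Cl)=[CH:5][CH2:8][S:6]1` make and break, and what stands on each side of it?

As drawn, from left to right, this step is a hetero-Diels-Alder reaction of a diene with a thiocarbonyl compound.

Two bonds have to be made, C3-C9 and C8-S6, and neither joins atoms that were bonded on the left side. The left side holds two separate molecules. One is a chlorinated diene whose four carbons run in a chain C3, C2, C5, C8; the other is a thiocarbonyl compound in which C9 is doubly bonded to the sulfur S6. The right side holds one molecule, a six-membered ring of five carbons and one sulfur, closed through the two new bonds: S6, C9, C3, C2, C5, C8 in ring order. No atom pair bonded on the left side comes apart as drawn; the change lies in the double bonds. C9-S6 drops to a single bond. C3-C2 drops to a single bond, and so does C5-C8. C2-C5 rises to a double bond, the one double bond of the ring. Chlorine is borne by C2, an inner carbon of the diene, and one hydrogen by C5, while C3 and C8 are bare methylene ends. C9 bears a methyl and an ethyl group; joined to C3 and S6 on the right side, it is a stereocentre, drawn in a single configuration.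

A single level serves throughout, B3LYP-D3(BJ)/def2-SVP in the gas phase, for geometries and harmonic frequencies too; for both reaction energies the reactant side's energy is taken off the product side's: a difference between the separate, relaxed molecules of the two sides; in this class two molecules become one; 298.15 K, every species an ideal gas at 1 atm; the entropy term means minus the temperature times the entropy of the product side less that of the reactant side, so lost entropy shows as a plus. In electronic energy the reaction energy is -38.7 kcal/mol, in free energy -19.9 kcal/mol: this step's correction comes to +18.8 kcal/mol. +15.7 kcal/mol is the entropy term by itself: two freely moving molecules have become one, which trades translation and rotation for vibration; the rest of the correction, +3.1 kcal/mol, is zero-point energy and thermal enthalpy. Across all classes, over 30,148 computed steps in which two molecules become one (none larger than 28 non-hydrogen atoms), the median of the corrections is +18.1 kcal/mol and four in five fall between +16.0 kcal/mol and +19.8 kcal/mol; where no class is known, the rule by the count of molecules serves: add 18.1 kcal/mol to the electronic reaction energy and keep a margin of 2.1 kcal/mol. That count is mostly of cycloadditions, though, and a whole class of any kind can lie outside its margin, often at about 15 kcal/mol. For the 160 steps counted in this class alone the correction has a median of +17.9 kcal/mol and spans +16.9 kcal/mol to +18.9 kcal/mol in four cases of five; this step lies inside that range. On a further step of the class the estimate of the reaction energy in free energy is its electronic reaction energy plus 17.9 kcal/mol, with a margin of 1.0 kcal/mol, and at least four in five of the counted corrections lie that near the median; such a margin covers the correction alone and says nothing of how accurate either reaction energy is. On this step the rule by the count of molecules gives -20.6 kcal/mol against -19.9 kcal/mol computed: 0.7 kcal/mol apart, inside the count's margin of 2.1 kcal/mol. With the class known, -38.7 kcal/mol plus 17.9 kcal/mol comes to -20.8 kcal/mol, which leaves 0.9 kcal/mol to the computed -19.9 kcal/mol, inside the class's margin of 1.0 kcal/mol; of the two the rule by the count of molecules lands nearer.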